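Look at this drawing and ask what comes to mind first: `CC(C)/[N:9]=[CH:3]/[C:7](C)=[C:6](C)[CH3:5]>>CC(C)[NH:9]/[CH:3]=[C:7](/C)[C:6](C)=[CH2:5]`. The forecaster thought at once of a hydrogen shift along a conjugated chain. You can check the chain from the structures. H5 sits on the methyl carbon C5, and the chain runs through C6 and C7 to C3 and on to N9. An isopropyl group stands on N9, and C6 and C7 each carry a further methyl group. None of these groups takes part in the bond changes as drawn. The step drawn here, read from left to right, is a [1,5] sigmatropic shift of hydrogen from a methyl group, cis to the imine carbon and facing the lone pair of nitrogen, to the nitrogen of a 1-azadiene, giving a dienamine. What has to happen to the bonds? H5-C5 breaks and H5-N9 forms. C5-C6 rises to a double bond, C7-C3 rises to a double bond, C6-C7 drops to a single bond, and C3-N9 drops to a single bond. In the product, C5 is a methylene end and N9 carries the former H5.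

You have no numbers yet, so how high is the barrier going to be? The forecaster reasoned that a shift between two carbon atoms would be costly. It reasoned that the chain would have to fold and that the hydrogen would be shared between two partial bonds. The forecaster argued that nitrogen in place of the accepting carbon should ease matters somewhat. The lone pair on nitrogen should help the transfer, and the polar forming bond should help as well. The methyl groups on C6 and C7 should also pre-organise the chain for the shift.

And where should the hydrogen stand at the top of the climb? The forecaster pictured H5 nearly midway between C5 and N9. It argued that the finished bond to nitrogen would be shorter than the breaking bond to carbon, so the partial bond to nitrogen should be slightly shorter than the partial bond to carbon. What of the look of the transition state as a whole? The forecaster reasoned that conjugation at both ends would keep the overall energy change small, and it concluded that the transition state should lie centrally.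

Now open the calculation. Unless the sentence names something else, read every energy as electronic energy at ωB97M-V/def2-TZVP on geometries from B3LYP-D3(BJ)/def2-SVP in the gas phase and every barrier as measured from the minimum at the reactant end of the path. How high is the climb, then? The calculation gives a barrier of 28.3 kcal/mol at ωB97M-V/def2-TZVP//B3LYP-D3(BJ)/def2-SVP in the gas phase, in electronic energy, above the minimum at the reactant end of the path. The blind forecast of 33.0 kcal/mol for the barrier in electronic energy above the minimum at the reactant end of the path at ωB97M-V/def2-TZVP//B3LYP-D3(BJ)/def2-SVP in the gas phase came out 4.7 kcal/mol too high. Next comes a reaction energy of 1.7 kcal/mol at ωB97M-V/def2-TZVP//B3LYP-D3(BJ)/def2-SVP in the gas phase, in electronic energy, between the minima at the two ends of the path.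

Now follow H5 itself. Where does it start? The reactant has H5-C5 measuring 1.10 Å at the reactant end of the path. The optimised transition state has H5-C5 measuring 1.39 Å at the transition state. The forecast of 1.40 Å for H5-C5 came out 0.01 Å too long, which counts as a hit. And on the nitrogen side? Take the end of the journey, with H5-N9 measuring 1.02 Å at the product end of the path. Back at the transition state you find H5-N9 measuring 1.32 Å at the transition state. The forecast of 1.30 Å for H5-N9 came out 0.02 Å too short, which counts as a hit.

How far have the bonds come by that point? Charges are IAO charges and bond orders are Wiberg bond orders in the IAO basis, at B3LYP-D3(BJ)/def2-SVP. Along the path the bonds change in one stage. Around H5 the calculation finds a bond order of 0.45 for H5-N9 at the transition state and a bond order of 0.44 for H5-C5. Along the chain you see a bond order of 1.33 for C5-C6 and a bond order of 1.33 for C7-C3. Beside them stand a bond order of 1.41 for C6-C7 and a bond order of 1.53 for C3-N9. Now read the two bonds to H5 as progress: H5-N9 has made 50% of its change in bond order, and H5-C5 has made 54% of its change in bond order. On average the two forming and breaking bonds stand at 52% of their change in bond order. The blind forecast that the transition state would be central holds: the saddle point is central.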